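`Clc1cccc([C:3]([S:1][CH2:6][CH:4]=[CH2:8])=[CH2:2])c1`

The bonds that change lie in a ring of six reacting atoms: S1, C3, C2, C8, C4 and C6. In the reactant `Clc1cccc([C:3]([S:1][CH2:6][CH:4]=[CH2:8])=[CH2:2])c1` five of the six contacts around this ring are already bonds. S1 carries the allyl group through C6 and is attached to C3, the carbon that also bears the chlorophenyl ring and the terminal methylene C2. The one open contact is that between the two terminal methylene carbons, C2 and C8.

Reading across to the product `Clc1cccc([C:3](=[S:1])[CH2:2][CH2:8][CH:4]=[CH2:6])c1` fixes what must happen. C2-C8 forms, and S1-C6 breaks. C3-S1 rises to a double bond, while C2-C3 drops to a single bond. In the allyl part, C6-C4 rises to a double bond and C4-C8 drops to a single bond. One bond forms, one breaks, and four change their order within the same step. At the saddle point located by the calculation the six reacting atoms adopt a chair shape.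

What remains open is a matter of bookkeeping as much as of chemistry. How high is the barrier of this step? From which minimum is it counted? What does the same saddle point give when other levels evaluate its energy?

A convention is needed before any value is quoted: unless something else is named, an energy here is an electronic energy at ωB97M-V/def2-TZVP on geometries from B3LYP-D3(BJ)/def2-SVP in the gas phase, and a barrier is counted from the reactant at its lowest located minimum. On that footing the rearrangement has a 25.7 kcal/mol barrier in electronic energy above the reactant at its lowest located minimum at ωB97M-V/def2-TZVP//B3LYP-D3(BJ)/def2-SVP in the gas phase.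

The starting point of the count comes next. The reaction has a single reactant molecule, and the path leading back from the saddle point ends in a minimum of its own. Counting from there, the computed result is a 25.7 kcal/mol barrier in electronic energy above the minimum at the reactant end of the path at ωB97M-V/def2-TZVP//B3LYP-D3(BJ)/def2-SVP in the gas phase.

The level of theory is the other variable examined for this case. With the geometries held fixed, keeping the structures of the saddle point and of the minima on both sides as B3LYP-D3(BJ)/def2-SVP gave them, the barrier in electronic energy above the reactant at its lowest located minimum in the gas phase is 19.0 kcal/mol at B3LYP-D3(BJ)/def2-SVP, 20.8 kcal/mol at B3LYP-D3(BJ)/def2-TZVP, 23.0 kcal/mol at M06-2X/6-311+G(d,p), 20.8 kcal/mol at PBE0-D3(BJ)/def2-TZVP and 25.7 kcal/mol at ωB97M-V/def2-TZVP. Each shift is quoted against the level that produced the geometries. For the triple-zeta evaluation with the same functional, set against B3LYP-D3(BJ)/def2-SVP, B3LYP-D3(BJ)/def2-TZVP//B3LYP-D3(BJ)/def2-SVP raises the barrier, counted from the reactant at its lowest located minimum, by 1.8 kcal/mol, both in electronic energy in the gas phase. Turning to the second hybrid functional, set against B3LYP-D3(BJ)/def2-SVP, PBE0-D3(BJ)/def2-TZVP//B3LYP-D3(BJ)/def2-SVP raises the barrier, counted from the reactant at its lowest located minimum, by 1.8 kcal/mol, both in electronic energy in the gas phase. Finally, set against B3LYP-D3(BJ)/def2-SVP, M06-2X/6-311+G(d,p)//B3LYP-D3(BJ)/def2-SVP raises the barrier, counted from the reactant at its lowest located minimum, by 4.0 kcal/mol, both in electronic energy in the gas phase.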